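`c1(ccc(Cl)cc1)S(=O)(=O)N([C@H](CCC(F)(F)F)C(N)=O)[CH2:7][C@@H:4]1[CH2:2][CH2:5][CH2:1][O:6][CH2:3]1`

The ring moves. I trace it from C4 to C3, on to O6, then C1, C5, C2 and back to C4. Every bond in that loop stays in place, and I watch the torsions alone. Start and end share a single drawing.

`c1(ccc(Cl)cc1)S(=O)(=O)N([C@H](CCC(F)(F)F)C(N)=O)[CH2:7][C@@H:4]1[CH2:2][CH2:5][CH2:1][O:6][CH2:3]1`

O6 sits between C3 and C1. C3 links O6 to C4, and C2 links C5 to C4. C4 carries the ring's single substituent, C7, a methylene that leads to a sulfonamide nitrogen. That nitrogen holds a chlorophenyl sulfonyl group and a carbon bearing a primary amide and a trifluoropropyl chain. The step is a tetrahydropyran ring passing out of its chair. I need a source for my numbers. A neural network potential named OrbMol v2 provided the geometries and energies. Where does C7 point at the start? In the chair, C7 on C4 is axial. A chair with an axial group need not be the lower of the ring's two chairs. Where does the ring go? The two minima are a chair and a boat-like form.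

The forecaster began from the parent ring, taking its cost of reaching the transition state and the boat-like form as a baseline. It reasoned that the shorter carbon–oxygen bonds and cheaper torsions around O6 kept both values a little below those of the all-carbon ring. It then noted that C7 faced a single axial hydrogen across the ring, on C5, as O6 on the other side carried none, and it judged that penalty modest. Leaving the chair relieved this contact, it argued, and both the barrier and the end point were expected to fall slightly. It saw that the sulfonamide nitrogen could swing away from the ring and add little, though the amide hydrogens might reach O6, and any contact lost on twisting would offset part of the relief. It treated the aryl and trifluoropropyl groups as spectators that could add a little energy if they failed to relax fully. It settled on a barrier just under that of the parent ring and an end point somewhat above the start.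

Now the calculation. The potential imitates ωB97M-V with def2-TZVPD. I take the energies in order along the path. Barriers count from the starting minimum, as gas-phase electronic energy, if nothing else is said. The path climbs to a saddle point 10.1 kcal/mol above the start in electronic energy. One initial conformer underlies the barrier. I set 9.8 kcal/mol as the free energy of activation at 298 K (Grimme's treatment of low modes) beside it. For the barrier in electronic energy the guess stood at 9.6 kcal/mol, 0.5 kcal/mol too low. I turn to the shape of the ring. At the saddle point the total pucker of the ring comes to 0.56 Å; it is 0.56 Å in the chair and 0.73 Å in the boat-like form. Then I look at the end of the path. The second minimum sits 6.1 kcal/mol above the first in electronic energy. The free energy of the step at 298 K comes to 6.0 kcal/mol. For the end minus the start in electronic energy the guess stood at 4.5 kcal/mol, 1.6 kcal/mol too low. The boat-like form faces a barrier of 4.0 kcal/mol in electronic energy for the way back. I stop at this step. Other ways out of this chair, and the other chair, were not computed.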